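Bonds to make and break in `CC/[N:4]=[C:7](\C)[CH-:3][N+:5]#[C:2]C>>CC[n:4]1[c:2](C)[n:5][cH:3][c:7]1C`: C2-N4 is the one to make, and none breaks outright. The step drawn here, read from left to right, is a ring closure of a C-imidoyl nitrile ylide to an imidazole.

The reactant is an open chain whose backbone runs N4, C7, C3, N5, C2. Reading along it from one end: N4 carries the ethyl group and is double-bonded to C7. C7 carries a methyl group and is single-bonded to C3. C3 carries one hydrogen and the formal negative charge, and it is single-bonded to N5. N5 carries the formal positive charge and is triple-bonded to C2. C2 carries the second methyl group and stands at the far end of the chain. The two formal charges sit on neighbouring atoms, C3 and N5, and the molecule as a whole is neutral. N4 and C2, the two ends of the backbone, have no bond between them in the reactant.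

C2-N4 forms and closes the backbone into a five-membered ring of three carbons and two nitrogens, with C2 standing between N4 and N5. Written with alternating bonds, the ring has C3-C7 risen to a double bond, C7-N4 dropped to a single bond, and C2-N5 dropped from a triple to a double bond. Both formal charges are gone in the product. N4 now bears the ethyl group and two ring bonds, C2 and C7 keep their methyl groups, and C3 keeps its hydrogen. No hydrogen moves.

Barriers from the reactant at its lowest located minimum, in electronic energy, in the gas phase, on geometries optimised at B3LYP-D3(BJ)/def2-SVP. The barrier of this step: 2.5 kcal/mol at B3LYP/def2-SVP; 1.3 kcal/mol at B3LYP-D3(BJ)/def2-SVP; the move, -1.2 kcal/mol. Of its class 40 steps are computed alike: for them that move has a median of -0.9 kcal/mol, and eight of ten lie between -1.3 kcal/mol and 0.0 kcal/mol: this step lies inside that span. For a next step of this class computed alike: add the class's median to the barrier at B3LYP/def2-SVP and allow for 0.9 kcal/mol: in eight of ten or more of these steps the sum lay that near the barrier at B3LYP-D3(BJ)/def2-SVP. For this step the sum is 1.6 kcal/mol and the barrier at B3LYP-D3(BJ)/def2-SVP 1.3 kcal/mol: 0.3 kcal/mol apart, within the allowance; taken as it is, the barrier at B3LYP/def2-SVP misses that at B3LYP-D3(BJ)/def2-SVP by 1.2 kcal/mol; this step is itself among the 40 steps counted.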